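How high is the barrier when `C=C(COC#N)C(F)(F)F` rearranges to `C=C(CN=C=O)C(F)(F)F`, and what exactly does that number mean?

Begin with the drawing, `FC(F)(F)[C:5](=[CH2:7])[CH2:8][O:4][C:9]#[N:6]>>FC(F)(F)[C:5]([CH2:7][N:6]=[C:9]=[O:4])=[CH2:8]`. The trifluoromethyl group sits on C5, the carbon between the two methylene ends C7 and C8. C5 is double-bonded to C7, and C8 carries O4. O4 carries the cyano carbon C9, which is triple-bonded to N6. In this step the O4-C8 bond breaks and the N6-C7 bond forms, and the reacting atoms make a ring of six atoms at the transition state. The triple bond N6-C9 becomes a double bond, C9-O4 gains double-bond character, and the carbon-carbon double bond moves from C5-C7 to C8-C5.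

From the structures one would expect a concerted shift with no charged intermediate. The forecaster reasoned that the trifluoromethyl group would make C7 a weaker nucleophile toward N6, so the barrier should lie above the usual one for this kind of shift, but this probably has the polarity backwards, since the cyanate nitrogen is normally the nucleophile and the alkene end the electrophile. For the energy of the whole step, the forecaster argued that a weak carbon-oxygen single bond would give way to a stronger carbon-nitrogen single bond. The isocyanate was thought to be the much more stable group. The forecaster assumed the trifluoromethyl group would matter little here because it would stay on the same alkene carbon.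

Keep in mind that one saddle point can carry several correct barrier numbers. Energies are given in electronic energy at ωB97M-V/def2-TZVP//B3LYP-D3(BJ)/def2-SVP in the gas phase, unless something else is named, and a barrier is counted from the reactant at its lowest located minimum.

The calculation gives a barrier of 19.4 kcal/mol in electronic energy above the reactant at its lowest located minimum at ωB97M-V/def2-TZVP//B3LYP-D3(BJ)/def2-SVP in the gas phase. The blind forecast of 25.0 kcal/mol for the barrier in electronic energy above the reactant at its lowest located minimum at ωB97M-V/def2-TZVP//B3LYP-D3(BJ)/def2-SVP in the gas phase was 5.6 kcal/mol too high. For the whole step the computed result is a -28.3 kcal/mol reaction energy in electronic energy between the separate, relaxed molecules of the two sides at ωB97M-V/def2-TZVP//B3LYP-D3(BJ)/def2-SVP in the gas phase. The blind forecast of -21.0 kcal/mol for the reaction energy in electronic energy between the separate, relaxed molecules of the two sides at ωB97M-V/def2-TZVP//B3LYP-D3(BJ)/def2-SVP in the gas phase was 7.3 kcal/mol too high.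

Now the starting point of the count. Taken from the minimum at the reactant end of the path, the climb comes out as a barrier of 19.4 kcal/mol in electronic energy above the minimum at the reactant end of the path at ωB97M-V/def2-TZVP//B3LYP-D3(BJ)/def2-SVP in the gas phase.

Next, hold the structures still and vary the method. With the saddle point and the minima on both sides kept as optimised at B3LYP-D3(BJ)/def2-SVP, the barrier in electronic energy above the reactant at its lowest located minimum in the gas phase comes to 16.2 kcal/mol at B3LYP-D3(BJ)/def2-SVP, 13.9 kcal/mol at B3LYP-D3(BJ)/def2-TZVP, 23.1 kcal/mol at M06-2X/6-31G(d), 19.6 kcal/mol at ωB97X-D/6-311+G(d,p) and 19.4 kcal/mol at ωB97M-V/def2-TZVP. Set against the geometry's own level, the three shifts run like this. Going from B3LYP-D3(BJ)/def2-SVP to B3LYP-D3(BJ)/def2-TZVP//B3LYP-D3(BJ)/def2-SVP, in electronic energy in the gas phase, lowers the barrier, counted from the reactant at its lowest located minimum, by 2.3 kcal/mol. Next, going from B3LYP-D3(BJ)/def2-SVP to M06-2X/6-31G(d)//B3LYP-D3(BJ)/def2-SVP, in electronic energy in the gas phase, raises the barrier, counted from the reactant at its lowest located minimum, by 6.9 kcal/mol. Then, going from B3LYP-D3(BJ)/def2-SVP to ωB97X-D/6-311+G(d,p)//B3LYP-D3(BJ)/def2-SVP, in electronic energy in the gas phase, raises the barrier, counted from the reactant at its lowest located minimum, by 3.4 kcal/mol.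

Last comes the surrounding medium. Going from the gas phase to a conductor-like polarizable continuum model of toluene at B3LYP-D3(BJ)/def2-SVP, in electronic energy, moves the barrier, counted from the reactant at its lowest located minimum, by 0.0 kcal/mol, which counts as about the same, and going from the gas phase to the SMD (solvation model based on density) continuum model of toluene at B3LYP-D3(BJ)/def2-SVP, in electronic energy, moves the barrier, counted from the reactant at its lowest located minimum, by 0.8 kcal/mol, which counts as about the same. Going from the gas phase to a conductor-like polarizable continuum model of acetonitrile at B3LYP-D3(BJ)/def2-SVP, in electronic energy, moves the barrier, counted from the reactant at its lowest located minimum, by 0.1 kcal/mol, which counts as about the same, and going from the gas phase to the SMD (solvation model based on density) continuum model of acetonitrile at B3LYP-D3(BJ)/def2-SVP, in electronic energy, lowers the barrier, counted from the reactant at its lowest located minimum, by 1.1 kcal/mol.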